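`C[O:9]/[C:1](O)=[C:7](/C)[C:4]#N`

Let us put the bonds on the board. O9-C4 forms, C7-C4 breaks, and C1-O9 breaks. The starting molecule is `C[O:9]/[C:1](O)=[C:7](/C)[C:4]#N`. In it C1 carries the methoxy oxygen O9 and a hydroxyl group, C1 is doubly bonded to C7, and C7 carries a methyl group and the cyano carbon C4. The products are `C[O:9][C:4]#N` and `C[C:7]#[C:1]O`. So the methoxy oxygen leaves C1 and ends up on the cyano carbon, while the cyano carbon leaves C7. As drawn, C1-C7 goes from a double bond in the reactant to a triple bond in the alkyne product.

We trace the reacting atoms round: C1 to C7, C7 to C4, C4 to O9, O9 back to C1. At the saddle point the reacting atoms form a ring of four atoms. One molecule comes apart into two in the same step.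

Now we need energies, and we fix the convention once: what follows is electronic energy at B3LYP-D3(BJ)/def2-SVP in the gas phase wherever nothing else is named, with each barrier counted from the minimum at the reactant end of the path.

How high is the climb to that four-membered saddle point? The calculation gives a barrier of 98.6 kcal/mol in electronic energy above the minimum at the reactant end of the path at B3LYP-D3(BJ)/def2-SVP in the gas phase. And where do the two fragments lie relative to the starting molecule? For that the calculation gives a reaction energy of 61.4 kcal/mol in electronic energy between the minima at the two ends of the path at B3LYP-D3(BJ)/def2-SVP in the gas phase.

The saddle point and the minima on both sides were optimised there, and we keep those structures while we change the level. What does the barrier become when the same functional is used with the dispersion term taken away? The calculation gives a barrier of 98.0 kcal/mol in electronic energy above the minimum at the reactant end of the path at B3LYP/def2-SVP//B3LYP-D3(BJ)/def2-SVP in the gas phase. Beside it stands a reaction energy of 60.0 kcal/mol in electronic energy between the minima at the two ends of the path at B3LYP/def2-SVP//B3LYP-D3(BJ)/def2-SVP in the gas phase. As for the dispersion term itself, at B3LYP-D3(BJ)/def2-SVP, in electronic energy, the D3(BJ) dispersion term moves the barrier, counted from the minimum at the reactant end of the path, by 0.6 kcal/mol, which counts as about the same.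

Next we change both the functional and the basis set. How much does the number move this time? The calculation gives a barrier of 105.3 kcal/mol in electronic energy above the minimum at the reactant end of the path at M06-2X/def2-TZVP//B3LYP-D3(BJ)/def2-SVP in the gas phase. For the fragments the same single points give a reaction energy of 57.9 kcal/mol in electronic energy between the minima at the two ends of the path at M06-2X/def2-TZVP//B3LYP-D3(BJ)/def2-SVP in the gas phase. Set against the level of the geometry, going from B3LYP-D3(BJ)/def2-SVP to M06-2X/def2-TZVP//B3LYP-D3(BJ)/def2-SVP, in electronic energy in the gas phase, raises the barrier, counted from the minimum at the reactant end of the path, by 6.7 kcal/mol.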